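In `CC(C)[C:1](/[CH:2]=[CH:3]\[CH:5]=[CH2:4])=[C:8]=O>>CC(C)[C:1]1=[CH:2][CH:3]=[CH:5][CH2:4][C:8]1=O` the one bond that has to be made is C8-C4, and nothing has to be broken outright. Everything else is a shift of double bonds along the carbon chain. Start with what is drawn. C1 carries the isopropyl group and belongs to the ketene, and C8 stands between C1 and the oxygen with a double bond to each. C1 also carries the diene: C2 and C3 share one double bond, C5 and C4 share the other, and C4 is the methylene end of the chain. The C2-C3 double bond is drawn cis, with C1 and C5 on the same side of it. Count from C8 through C1, C2, C3 and C5 to C4 and there are six carbons, so joining the two ends closes a six-membered ring.

Now the bookkeeping, bond by bond. C8-C4 forms. C8-C1 drops to a single bond, and C1-C2 rises to a double bond. C2-C3 drops to a single bond, C3-C5 rises to a double bond, and C5-C4 drops to a single bond. Read the product as a chemist reads any drawing: it is a cyclohexadienone and an isomer of the starting material. C8 is now a ring ketone carbon, C4 is a ring methylene between C5 and C8, and the two remaining carbon-carbon double bonds lie between C1 and C2 and between C3 and C5. No hydrogen changes carbon anywhere in the step. So what does this ring closure cost?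

Energies are electronic, at B3LYP-D3(BJ)/def2-SVP; the barrier is counted from the minimum at the reactant end of the path; each number in a solvent rests on single points at the gas-phase geometries and is set against the gas phase; 0.5 kcal/mol or less counts as about the same. For this closure the calculation gives a barrier of 6.5 kcal/mol in the gas phase. For acetonitrile, the conductor-like model lowers the barrier by 0.3 kcal/mol; SMD lowers it by 0.4 kcal/mol: both count as about the same as in the gas phase. The isopropyl group stays bonded to C1 on both sides of the arrow. For toluene, the conductor-like model lowers the barrier by 0.2 kcal/mol; SMD lowers it by 0.4 kcal/mol: both count as about the same as in the gas phase. Between the two solvents in the conductor-like model the barrier differs by 0.1 kcal/mol, which counts as about the same. Charges are IAO charges. The labelled atoms are the chain carbons C1, C2, C3, C5, C4 and C8 as drawn, and at them C8-C4 forms, C1-C2 and C3-C5 rise to double bonds, and C8-C1, C2-C3 and C5-C4 drop to single bonds. Signs aside, the labelled atoms bear about as much charge at the transition state as at the reactant end of the path. In every 100 steps computed alike whose labelled atoms bear about as much charge, signs aside, at the transition state, acetonitrile in the conductor-like model lowers the barrier in 51, raises it in 16 and leaves it about the same in 33: this step belongs to the 33 with about the same barrier; in SMD acetonitrile leaves this step's barrier about the same.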